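`Cc1cccc([C:1]#[N+:7][S-:8])c1.Cl[C:5]#[CH:9]`

The task: trace this step from the reactants to the product, and state the height of its barrier and the place of its transition state.

Two bonds have to be made, C1-C9 and S8-C5, and none has to be broken, in the reaction `Cc1cccc([C:1]#[N+:7][S-:8])c1.Cl[C:5]#[CH:9]>>Cc1cccc(-[c:1]2[n:7][s:8][c:5](Cl)[cH:9]2)c1`. As drawn, from left to right, this step is a 1,3-dipolar cycloaddition of a nitrile sulfide to an alkyne.

The drawing can be read atom by atom. In the first partner, C1 carries a benzene ring with a methyl group on it, and C1 is joined by a triple bond to N7. N7 bears the positive formal charge and is bonded to S8, which bears the negative formal charge. The second partner has just two carbons, joined by a triple bond: C5 carries the chlorine and C9 carries the hydrogen. The new bond from C1 goes to C9, the carbon with the hydrogen, and the new bond from S8 goes to C5, the carbon with the chlorine. The two ends of the first partner thus add across the triple bond of the second. The product holds a new five-membered ring. Its members, going round, are C1, N7, S8, C5 and C9. C5 keeps its chlorine, C9 keeps its hydrogen, and C1 keeps its benzene ring. C1-N7 and C9-C5, both drawn triple in the reactants, are drawn as bonds of that ring in the product.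

To follow the path, two conventions are needed. Here, energies are given in electronic energy at B3LYP-D3(BJ)/def2-SVP in the gas phase, unless something else is named, and a barrier is counted from the complex of the two partners. Also, by bond order is meant the Wiberg bond order in the IAO basis, by charge the IAO charge.

The atoms to look at are C1 and C9, and S8 and C5. 3% into the stretch of the path in which the bonds change, the electronic energy at B3LYP-D3(BJ)/def2-SVP in the gas phase stands at 10.1 kcal/mol above the complex of the two partners; C1-C9 is 2.56 Å long (bond order 0.07), S8-C5 is 2.95 Å long (0.07).

How high is the barrier? The climb comes out as a 13.4 kcal/mol barrier in electronic energy above the complex of the two partners at B3LYP-D3(BJ)/def2-SVP in the gas phase. Beside it stands a 16.0 kcal/mol barrier in electronic energy above the complex of the two partners at ωB97M-V/def2-TZVP//B3LYP-D3(BJ)/def2-SVP in the gas phase.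

Where does the transition state lie? The transition state lies at 22% of the stretch of the path in which the bonds change.

How far have the two forming bonds come at that saddle point? The two forming bonds have made 18% of their change in bond order at the transition state, on average: by that measure (under 40% early, over 60% late) it is early; where it lies on the way, in per cent of the stretch, is another measure.

The path runs in one stage.

Beyond the saddle point, the atoms to watch are again C1 and C9, and S8 and C5. 50% into the stretch of the path in which the bonds change, the electronic energy at B3LYP-D3(BJ)/def2-SVP in the gas phase stands at 3.2 kcal/mol below the complex of the two partners; C1-C9 is 1.92 Å long (bond order 0.71), S8-C5 is 2.49 Å long (0.59).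

The point at 50% of that stretch is not the path's end: its energy stands 75.7 kcal/mol above the minimum at the product end of the path. The calculation gives a reaction energy of -78.9 kcal/mol in electronic energy between the minima at the two ends of the path at B3LYP-D3(BJ)/def2-SVP in the gas phase.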